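Which bonds have to be made and broken in `C/[CH:3]=[N+:5](/C)[O-:6].CCC[C:1]#[N:9]>>CCC[C:1]1=[N:9][C@@H:3](C)[N:5](C)[O:6]1`, and what does each reacting atom carry?

The step drawn here, read from left to right, is a 1,3-dipolar cycloaddition of a nitrone to a nitrile.

C3-N9 and O6-C1 have to be made, and these two new bonds join the two molecules. No pair of bonded atoms is parted outright. C3-N5 is a double bond in the nitrone and drops to a single bond. N9-C1 is a triple bond in the nitrile and ends as a double bond. N5-O6 is drawn as a single bond on both sides of the arrow, so the drawn structures show no change in it.

The nitrone holds its reacting atoms in the row C3, N5, O6. C3 bears a methyl group and one hydrogen, N5 bears a methyl group and the formal positive charge, and O6 bears the formal negative charge and no substituent. The nitrile is butanenitrile: C1 bears a propyl group, and N9 is the end of the chain and bears no substituent. As drawn, the carbon end of the nitrone meets the nitrogen of the nitrile, and the oxygen end of the nitrone meets the carbon of the nitrile.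

The product is a neutral ring through C1, N9, C3, N5 and O6, with no formal charges left. C1 now bears the propyl group, O6 and a double bond to N9. C3 now bears its methyl group, its hydrogen, N5 and N9, and it is a stereocentre with one configuration drawn.

Counted from the separated molecules; in this class two molecules meet at the saddle point; all at B3LYP-D3(BJ)/def2-SVP in the gas phase, the geometries and harmonic frequencies too. Zero-point energy is what a molecule's vibrations keep at absolute zero; a barrier takes in its change from starting point to saddle point. This reaction's barrier: 10.0 kcal/mol in electronic energy, 11.7 kcal/mol with zero-point energy; the correction is +1.7 kcal/mol. In the 49 reactions counted for this class the median correction is +1.5 kcal/mol, four in five from +1.1 kcal/mol to +1.7 kcal/mol. What to try on a further reaction of the class: add 1.5 kcal/mol, allow a margin of 0.4 kcal/mol; at least four cases in five stayed inside that. Here: 11.5 kcal/mol by the sum, 11.7 kcal/mol by the calculation: 0.2 kcal/mol apart, inside the margin.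

How often such an estimate holds was counted on some computed cases of the class; for further cases it may hold less often.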